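`C[SiH2:4][CH2:2]/[CH:8]=[CH:7]/c1cccc([N+](=O)[O-])c1>>C[SiH2:4][C@H:7](c1cccc([N+](=O)[O-])c1)[CH:8]=[CH2:2]`

`C[SiH2:4][CH2:2]/[CH:8]=[CH:7]/c1ccc(F)cc1>>C[SiH2:4][C@H:7](c1ccc(F)cc1)[CH:8]=[CH2:2]`

The two reactions drawn here belong to one class: read from left to right, each is a 1,3-silyl shift of an allylsilane.

The reacting framework is the same in the 3-nitrophenyl member and the 4-fluorophenyl member. Each starts from a silane whose silicon, Si4, carries two hydrogens, one methyl group and the methylene carbon C2. C2 is bonded to C8, and C8 is joined by a trans double bond to C7, which carries the aryl ring. In both reactions Si4-C7 forms and Si4-C2 breaks. C2-C8 rises to a double bond and C8-C7 drops to a single bond. The methyl group and the two hydrogens stay on Si4 throughout. The one change between the members is the aryl group on C7, a reacting atom that receives the silicon: a 3-nitrophenyl group in one, a 4-fluorophenyl group in the other. The ring is bound directly to C7. The nitro group and the fluorine stand on that ring, away from the reacting atoms: the nitro group at the meta position and the fluorine at the para position, each counted from the ring carbon bound to C7. In each product, C7 is a stereocentre as drawn, bearing Si4, the aryl ring, one hydrogen and C8, and C8 is double-bonded to the terminal methylene carbon C2.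

Both levels are asked on one set of geometries, optimised at B3LYP-D3(BJ)/def2-SVP; the two barriers have one kind of zero: the reactant at its lowest located minimum; the numbers compared are electronic energies in the gas phase; at 1.0 kcal/mol or less a gap counts as too close to call.

At M06-2X/def2-TZVP one finds a barrier of 44.0 kcal/mol for the 3-nitrophenyl member and of 45.3 kcal/mol for the 4-fluorophenyl member; the gap is 1.3 kcal/mol, and the lower barrier is the 3-nitrophenyl member's.

The 3-nitrophenyl member's barrier stands at 45.9 kcal/mol and the 4-fluorophenyl member's at 47.1 kcal/mol at ωB97M-V/def2-TZVP: the 3-nitrophenyl member has the lower one, by 1.2 kcal/mol.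

From M06-2X/def2-TZVP to ωB97M-V/def2-TZVP the 3-nitrophenyl member's barrier moves by +1.9 kcal/mol and the 4-fluorophenyl member's by +1.8 kcal/mol; the 4-fluorophenyl member's barrier less the 3-nitrophenyl member's makes a gap of +1.3 kcal/mol before the change and of +1.2 kcal/mol after, a move of 0.1 kcal/mol.

Across 245 counted pairs of 186 reactions in this class, barriers move by 1.4 kcal/mol in the median, gaps by 0.2 kcal/mol, each taken without its sign; in eight of ten pairs the gap moves by 0.6 kcal/mol at most; among the 153 pairs with a called gap at M06-2X/def2-TZVP the order is the same at ωB97M-V/def2-TZVP for 140, the other way round for none and too close to call for 13; this pair is one of those counted.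

Should a further pair of this class come up, the gap at M06-2X/def2-TZVP carries over to ωB97M-V/def2-TZVP as it is, within 0.6 kcal/mol in eight cases of ten; the barriers themselves move at least twice as far: 1.4 kcal/mol in the median against 0.2 kcal/mol; none of these numbers says how accurate either level is.

Here the gap moves by 0.1 kcal/mol and so lies within the 0.6 kcal/mol that eight of ten keep; the 3-nitrophenyl member has the lower barrier at M06-2X/def2-TZVP and at ωB97M-V/def2-TZVP alike: the order holds.

How often such an estimate holds was counted on some computed cases of the class; for further cases it may hold less often.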